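Let us start with the drawing of the reactant, `CC(C)[C:3]1=[CH:9][C@H:11]2[N:4]=[N:5][C@:6]1(C)[N:1]=[N:7]2`. C6 carries a methyl group, and C3, right next to it, carries the isopropyl group. C11 carries one hydrogen, and its neighbour C9 carries one too. You will see that C6 and C11 are the two bridgeheads. Three bridges run between them: C3 and C9, N5 and N4, N1 and N7. Each bridge holds one double bond. Any two bridges make a six-membered ring with the bridgeheads. Note that N1 is bonded to C6 and N7 to C11.

Now the step itself, with the labels kept on both sides: `CC(C)[C:3]1=[CH:9][C@H:11]2[N:4]=[N:5][C@:6]1(C)[N:1]=[N:7]2>>CC(C)[c:3]1[c:6](C)[n:5][n:4][cH:11][cH:9]1.[N:7]#[N:1]`. The step drawn here, read from left to right, is a retro-Diels-Alder loss of dinitrogen from the bicyclic adduct of an azine and an alkyne. What can you read off the two sides? As drawn, two bonds break, C6-N1 and N7-C11. The pair N1 and N7 leaves as dinitrogen, `N#N`. The ring left over runs C6, N5, N4, C11, C9, C3, and it is `C[c:6]1[n:5][n:4][cH:11][cH:9][c:3]1C(C)C`. The methyl group on C6 and the isopropyl group on C3 are still neighbours.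

Two things are open for us: where the transition state lies, and how the two breaking bonds relate to each other. To walk the path you need two conventions. Unless the sentence names something else, read every energy as electronic energy at B3LYP-D3(BJ)/def2-SVP in the gas phase and every barrier as measured from the minimum at the reactant end of the path. Also, bond orders are Wiberg bond orders in the IAO basis.

Where on the path does the transition state lie? The transition state is reached at 13% of the stretch of the path in which the bonds change. Keep your eye on C6-N1 and N7-C11 at that place: at 13% of the stretch of the path in which the bonds change, the electronic energy at B3LYP-D3(BJ)/def2-SVP in the gas phase is 1.0 kcal/mol above the minimum at the reactant end of the path, with C6-N1 at 1.68 Å (bond order 0.70), N7-C11 at 1.68 Å (0.72). How high is the climb, then? The calculation gives a 1.0 kcal/mol barrier in electronic energy above the minimum at the reactant end of the path at B3LYP-D3(BJ)/def2-SVP in the gas phase. Right beside it stands a 1.9 kcal/mol barrier in electronic energy above the minimum at the reactant end of the path at ωB97M-V/def2-TZVP//B3LYP-D3(BJ)/def2-SVP in the gas phase. And how far have the bond changes come at this saddle point? Judged by how far the bond changes have come at the transition state, 21% on average (under 40% early, over 60% late), the transition state is early; the per cent of the stretch says where it lies on the way, which is another measure.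

Now the two breaking bonds. Is one of them further along at the transition state? C6-N1 and N7-C11 are about equally far along at the transition state. And along the whole path, do C6-N1 and N7-C11 change together, or one after the other? Along the path N7-C11 and C6-N1 change together. Along the path the bonds change in one stage.

Look once more at C6-N1 and N7-C11: at 51% of the stretch of the path in which the bonds change, the electronic energy at B3LYP-D3(BJ)/def2-SVP in the gas phase is 15.8 kcal/mol below the minimum at the reactant end of the path, with C6-N1 at 2.02 Å (bond order 0.25), N7-C11 at 2.04 Å (0.25). At 51% of that stretch the path is not yet at its end: the energy there lies 46.6 kcal/mol above the minimum at the product end of the path. For the whole step the calculation has a reaction energy of -62.4 kcal/mol in electronic energy between the minima at the two ends of the path at B3LYP-D3(BJ)/def2-SVP in the gas phase.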